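Put yourself in the seat of someone who has only the drawings. The forecaster thought at once of a four-centre addition of dihydrogen to a carbonyl group, done in a single act with no stop between. Here is what lay before it: `C=C1N(C)[C:8]1=[O:6].[H][H]>>C=C1N(C)[CH:8]1[OH:6]`. You can read the changes off the drawing yourself. C8-Ha forms, O6-Hb forms, Hb-Ha breaks, and the four reacting atoms make a ring of four at the saddle point.

How high would such a barrier be? The forecaster reasoned that dihydrogen gives and takes electrons poorly. It reasoned that the electron pair of the hydrogen molecule should go to the carbon side while the oxygen side should pull off a proton. It thought that the four-atom arrangement would force a side-on, bent approach, so it expected a costly step. The forecaster argued that the ring nitrogen would share its lone pair only partly with the carbonyl group, so the carbonyl group should behave like that of a ketone. It expected this to take something off the barrier. The forecaster assumed that giving up the conjugation with the exocyclic methylene group would add a small cost.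

What about the geometry? The forecaster pictured the oxygen-hydrogen contact as the one that should be further developed. It expected the carbon-hydrogen contact to be still long, since it thought hydride delivery to carbon would come after proton delivery to oxygen. And where should the saddle point sit between the two sides? The forecaster judged that the splitting of the hydrogen molecule would govern the barrier, and it concluded that the transition state should be central.

Now turn to the calculation.

The energies are electronic energies at B3LYP-D3/TZVP in the gas phase, each side as the set optimised it, each molecule on its own: the energies and the saddle point come from the RGD1 data set, which assigned the saddle point to this reaction with a trained classifier and reports no path followed from it at a DFT level. Ours are the bond orders (Wiberg, IAO basis) and the IAO charges, at B3LYP-D3(BJ)/def2-SVP on the set's geometries.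

Look at the geometry of the four-membered ring before anything else. The calculation gives lengths of 2.05 Å for C8-Ha and 1.08 Å for O6-Hb and 1.34 Å for Hb-Ha at the transition state. How are the bond orders shared out? On the two new bonds: the bond order of C8-Ha at the transition state, 0.22, is smaller than that of O6-Hb, 0.54. The hydrogen molecule itself shows an Hb-Ha bond order of 0.27 at the transition state, and the carbonyl bond shows a C8-O6 bond order of 1.29. On how much of its change each new bond has made: C8-Ha has made 24% of its change in bond order, and O6-Hb has made 63% of its change in bond order. For the breaking bond, Hb-Ha has made 74% of its change in bond order. For the set of three, on average the three forming and breaking bonds stand at 54% of their change in bond order. The calculation also gives a synchronicity of 0.72 at the transition state.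

Where does the charge sit? The two hydrogen atoms come out as Ha with a charge of -0.47 e at the transition state and Hb with a charge of 0.31 e. The carbonyl pair comes out as O6 with a charge of -0.44 e and C8 with a charge of 0.44 e.

Now the energies. The calculation gives a 73.3 kcal/mol barrier above the separate reactants. For the step as a whole it gives a reaction energy that comes to -18.4 kcal/mol. For the way back it gives a reverse barrier above the product that comes to 91.7 kcal/mol.

You can now go through the items one by one. On the barrier: the blind forecast of 76.0 kcal/mol for the barrier lies 2.7 kcal/mol over the calculated value. On the bond to carbon: the blind forecast of 1.48 Å for C8-Ha at the transition state is 0.57 Å shorter than the calculated value. On the bond to oxygen: the forecast of 1.25 Å for O6-Hb is 0.17 Å longer than the calculated value. On the place of the saddle point between the two sides: the blind forecast that the transition state would be central holds: this is a central transition state.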